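`C1C[CH2:6][N:1]=[CH:8][O:15]1` is the starting structure of the first reaction, and `[n:3]1[cH:10][o:2][cH:14][c:11]1[CH3:5]` is the starting structure of the second reaction. Each is a ring with an oxygen and a nitrogen in it, and in each ring one carbon stands between those two atoms.

Take the ring of the first reaction, which has six atoms. They are O15, C8, N1, C6 and two further methylene carbons. N1 and C8 share a double bond, and C8 bears one hydrogen and is joined to O15. C6 is a methylene carbon on N1, and one of its two hydrogens is called H6 here. The two unlabelled methylene carbons link C6 back to O15 and close the ring.

The full change in the first reaction is drawn as `C1C[CH2:6][N:1]=[CH:8][O:15]1>>C(C[CH:6]=[N+:1]=[CH-:8])[OH:15]`. O15-C8 breaks, and the ring is open. C6-H6 also breaks, O15-H6 forms, and N1-C6 rises to a double bond. The hydrogen H6 has moved from carbon to oxygen, across the chain.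

The first reaction ends at `C(C[CH:6]=[N+:1]=[CH-:8])[OH:15]`. O15 now stands at one end of the chain in a hydroxy group, which was absent at the start. At the other end, C6, N1 and C8 make up a run of two double bonds, with a formal positive charge on N1 and a formal negative charge on C8. C6 has one hydrogen left, and C8 keeps its hydrogen and has N1 as its one remaining heavy neighbour. The two unlabelled methylene carbons are untouched, and they now link O15 to C6 in the open chain.

The ring of the second reaction has five atoms: N3, C10, O2, C14 and C11. O2 sits between C10 and C14, and N3 sits between C10 and C11. C10 and C14 each bear one hydrogen. C11 bears the methyl group, whose carbon is C5.

The full change in the second reaction is drawn as `[n:3]1[cH:10][o:2][cH:14][c:11]1[CH3:5]>>[N:3]([CH:10]=[O:2])=[C:11]=[CH:14][CH3:5]`. C14-O2 breaks, and the ring is open. C5-C11 breaks and C5-C14 forms, which carries the methyl group over to the neighbouring ring carbon. C11-N3 rises to a double bond, C10-N3 drops to a single bond, and O2-C10 rises to a double bond.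

The second reaction ends at `[N:3]([CH:10]=[O:2])=[C:11]=[CH:14][CH3:5]`. O2 and C10 are now a formyl group on N3. N3, C11 and C14 make up a run of two double bonds. C14 keeps its hydrogen and has exchanged O2 for C5 as a neighbour, and C11 stands between two double bonds with neither hydrogen nor substituent. The drawing of this product carries no formal charges.

The two drawings share a frame. Each opens its ring at a bond to the ring oxygen, and each ends in an open chain with a run of two double bonds that includes the nitrogen. In each reaction two bonds break and one forms. One further bond changes its order in the first reaction, and three do in the second reaction.

The ends of the two chains are another matter. The oxygen finishes in a hydroxy group in the first reaction and in a formyl group in the second reaction, and formal charges appear in the first product alone. Apart from the ring bond that breaks, the heavy atoms of the first reaction keep their neighbours, whereas in the second reaction a methyl carbon changes its neighbour too.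

Hydrogen sits differently in the two drawings: the first reaction carries one from carbon to oxygen, and the second reaction leaves each hydrogen on its carbon. Counted over the changing bonds, one or more of the bonds that form or break in the first reaction end at a hydrogen atom, in the second reaction none does; both start from one molecule and end as one; the two are paired because their electronic barriers lie within 5.0 kcal/mol, their heavy atoms within three, they share no molecule and are not of one class.

The ring of the second reaction carries a methyl group on its five atoms, and the ring of the first reaction has six atoms with bare methylene carbons along its saturated stretch.

All barriers here stand at ωB97M-V/def2-TZVP on geometries from B3LYP-D3(BJ)/def2-SVP in the gas phase; each barrier is counted from the minimum at the reactant end of the path. Zero-point and thermal terms come from a frequency calculation at B3LYP-D3(BJ)/def2-SVP, at 298.15 K.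

For the first reaction, in kcal/mol: 86.3 in electronic energy, 82.9 with zero-point energy, 82.8 as an enthalpy, 83.0 as a free energy (harmonic, 1 atm), 83.0 as a free energy (low modes after Grimme, 1 M). For the second reaction, in kcal/mol: 87.1 in electronic energy, 82.7 with zero-point energy, 83.5 as an enthalpy, 81.9 as a free energy (harmonic, 1 atm), 82.0 as a free energy (low modes after Grimme, 1 M).

A move of the standard state from 1 atm to 1 M changes neither free-energy barrier: one species goes in and one saddle point comes out in each reaction. What is left of the last step once the standard state is set aside, 0.0 in the first reaction and +0.1 kcal/mol in the second, is the low modes' treatment after Grimme.

In electronic energy and in free energy (low modes after Grimme, 1 M) alike the two barriers lie within 1.0 kcal/mol of each other. Zero-point energy changes the first reaction's barrier less the second's by +1.0, the step to enthalpy by -0.9, the step to free energy by +1.8 and the last step by -0.1 kcal/mol: +1.8 kcal/mol in all, from -0.8 kcal/mol in electronic energy to +1.0 kcal/mol in free energy (low modes after Grimme, 1 M); a plus raises the first reaction's barrier against the second's. The largest of the four parts is that of the step to free energy; in 26 of every 100 pairs of this kind (a hydrogen at the changing bonds in one reaction alone; both from one molecule to one) chosen as this one is, computed alike, in which one step leads at all, the same step leads; the parts of the step to free energy and of the step to enthalpy have opposite signs. Going from enthalpy to free energy (harmonic, 1 atm) moves the first reaction's barrier by +0.2 and the second reaction's by -1.6 kcal/mol: the first reaction's step is the higher by 1.8 kcal/mol. The first reaction: translation 0.0, rotation 0.0, vibrations +0.2 kcal/mol: together the step of +0.2 kcal/mol from enthalpy to free energy (harmonic, 1 atm). The second reaction: translation 0.0, rotation -0.2, vibrations -1.4 kcal/mol: together the step of -1.6 kcal/mol from enthalpy to free energy (harmonic, 1 atm). 1.6 kcal/mol of what lies between the two steps comes from the vibrations; in the motion of whole molecules (translation and rotation) the two steps differ by 0.5 kcal/mol or less; the larger of the two differences comes from the vibrations in 99 of 100 pairs of this kind in which this step leads. In this pair the two zero-point steps stand the other way round; in 79 of 100 pairs of this kind the zero-point step is the lower where a hydrogen is among the atoms whose bonds form or break; this share is counted over all pairs of the kind, and asks only which zero-point step is the lower.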